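Look at what sits on the reacting atoms in `CC[C:4]#[N+:5][CH2-:2].C[N:1]=[CH2:6]>>CC[C:4]1=[N:5][CH2:2][N:1](C)[CH2:6]1`. The step drawn here, read from left to right, is a 1,3-dipolar cycloaddition of a nitrile ylide to an imine. The nitrile ylide `[CH2-:2][N+:5]#[C:4]CC` carries an ethyl group on C4, the carbon of its triple bond to N5. N5 bears the formal plus charge and is bonded to C2, a methylene end with the formal minus charge. The imine `[CH2:6]=[N:1]C` has a methyl group on N1, and its double bond runs from N1 to C6, a methylene carbon. Two bonds form: C4-C6 joins the ethyl-bearing carbon of the ylide to the methylene end of the imine, and C2-N1 joins the methylene end of the ylide to the imine nitrogen. C6-N1 drops to a single bond. The product `CC[C:4]1=[N:5][CH2:2][N:1](C)[CH2:6]1` is a five-membered ring with a carbon-nitrogen double bond between C4 and N5 and no formal charges, and N1 now bears three carbons. Electronic energies in the gas phase, barriers from the separated molecules; both levels on geometries from B3LYP-D3(BJ)/def2-SVP. 2.6 kcal/mol at B3LYP-D3(BJ)/def2-SVP, 5.0 kcal/mol at ωB97M-V/def2-TZVP: this step's barrier moves by +2.4 kcal/mol between the two. The class's own record, 31 steps computed alike: a median move of +2.3 kcal/mol, eight of ten from +1.9 kcal/mol to +3.1 kcal/mol: this step lies inside that span. The class's median added to the barrier at B3LYP-D3(BJ)/def2-SVP estimates the barrier at ωB97M-V/def2-TZVP for a next step computed alike, 0.8 kcal/mol being the allowance: eight of ten or more of the steps counted came within the allowance. Before anything is added, this step's two barriers stand 2.4 kcal/mol apart; adding the median gives 4.9 kcal/mol and leaves 0.1 kcal/mol: within the allowance. This step belongs to the 31 steps counted.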